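`COc1ccc([Se:4]C)cc1.C[C:7](=[O:6])[O:3][OH:9]`

How does the oxygen get from the peracid onto the selenium in this step, and in what sequence do the bonds change?

Start with what is drawn. Se4 carries a methyl group and an aryl ring, and across that ring from Se4 sits a methoxy group. On the peracid, O9 carries H9 and is bonded to O3. O3 sits on C7, and C7 also carries a methyl group and the carbonyl oxygen O6. The whole step as drawn is `COc1ccc([Se:4]C)cc1.C[C:7](=[O:6])[O:3][OH:9]>>COc1ccc([Se@@:4](C)=[O:9])cc1.C[C:7]([OH:6])=[O:3]`. The step drawn here, read from left to right, is an oxidation of a selenide to the selenoxide by a peracid.

Read off the two sides: Se4-O9 and H9-O6 form, while O9-H9 and O9-O3 break. As drawn, C7-O6 drops to a single bond and O3-C7 rises to a double bond.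

From these structures the forecaster reasoned that the two lone pairs on Se4 and the push of the methoxy group through the ring would make attack on O9 easy. It reasoned that the O9-O3 bond would be weak. The forecaster concluded that this weak peroxide and a stable selenoxide should give an easily crossed barrier. The forecaster expected an early transition state. The forecaster reasoned that H9 would already sit close to O6, so H9-O6 should tighten before O9-H9 begins to break. It expected a path in two stages, with oxygen transfer and then proton transfer.

Now the calculation. Unless something else is named, an energy here is an electronic energy at B3LYP-D3(BJ)/def2-SVP in the gas phase, and a barrier is counted from the complex of the two partners. Bond orders are Wiberg bond orders in the IAO basis and charges are IAO charges.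

Watch Se4-O9 and O9-O3 here: at 24% of the stretch of the path in which the bonds change the electronic energy at B3LYP-D3(BJ)/def2-SVP in the gas phase is 11.0 kcal/mol above the complex of the two partners, with Se4-O9 at 2.43 Å (bond order 0.28), H9-O6 at 1.75 Å (0.10), O9-H9 at 0.99 Å (0.75), O9-O3 at 1.67 Å (0.69).

Where does the transition state lie? The transition state comes at 34% of the stretch of the path in which the bonds change. The blind forecast that the transition state would be early holds: the four forming and breaking bonds have made 23% of their change in bond order at the transition state, on average: by that measure (under 40% early, over 60% late) it is early; where it lies on the way, in per cent of the stretch, is another measure.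

How high is this saddle point? The calculation gives a barrier of 19.4 kcal/mol in electronic energy above the complex of the two partners at ωB97M-V/def2-TZVP//B3LYP-D3(BJ)/def2-SVP in the gas phase. The path itself has a barrier of 11.5 kcal/mol in electronic energy above the complex of the two partners at B3LYP-D3(BJ)/def2-SVP in the gas phase. The blind forecast of 10.0 kcal/mol for the barrier in electronic energy above the complex of the two partners at B3LYP-D3(BJ)/def2-SVP in the gas phase was 1.5 kcal/mol too low, which counts as a hit.

Do the bonds change together or one after the other? Along the path Se4-O9 changes before O9-H9, and along the path O9-H9 lags behind O9-O3. O9-O3 is half changed at 42% of the stretch of the path in which the bonds change, and O9-H9 is half changed at 91% of that stretch. For the two bonds at H9, the blind forecast that H9-O6 would change before O9-H9 along the path does not hold: along the path H9-O6 and O9-H9 change together. As for the shape of the path, the forecast that the path would run in two stages does not hold: the path has a single stage.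

Now watch H9-O6 and O9-H9: at 99% of the stretch of the path in which the bonds change the electronic energy at B3LYP-D3(BJ)/def2-SVP in the gas phase is 12.2 kcal/mol below the complex of the two partners, with Se4-O9 at 1.78 Å (bond order 1.04), H9-O6 at 1.12 Å (0.59), O9-H9 at 1.45 Å (0.27), O9-O3 at 2.36 Å (0.04).

The point at 99% of that stretch is not the path's end: its energy stands 24.4 kcal/mol above the minimum at the product end of the path. The step has a reaction energy in electronic energy between the minima at the two ends of the path at B3LYP-D3(BJ)/def2-SVP in the gas phase that comes to -36.6 kcal/mol.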